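Which way round does `C[Si](C)(C)N=[N+]=[N-]` add to `C=C(C)OC`, and how high is the barrier each way?

That is a good question to take slowly, and the place to begin is the drawing. In `C[Si](C)(C)[N:2]=[N+:1]=[N-:8]` the trimethylsilyl group sits on N2, N1 is the middle nitrogen, and N8 is the terminal nitrogen with no group on it. In `CO[C:4](C)=[CH2:9]` C4 carries the methoxy group and a methyl group, while C9 is a plain methylene end.

Each end of the azide has to meet one end of the alkene, and that gives a fork. On the path named substituted carbon at terminal nitrogen, N2-C9 forms and N8-C4 forms, and the ring that results is `CO[C@@:4]1(C)[CH2:9][N:2]([Si](C)(C)C)[N:1]=[N:8]1`. On the path named substituted carbon at substituted nitrogen, N2-C4 forms and N8-C9 forms, and the ring that results is `CO[C@@:4]1(C)[CH2:9][N:8]=[N:1][N:2]1[Si](C)(C)C`. Either way, C4-C9 drops to a single bond and N2-N1 drops to a single bond. At both transition states the reacting atoms form a ring of five atoms.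

What could be said from the structures alone? The forecaster reasoned that electrons would flow from the alkene into the azide. The forecaster expected that the methoxy oxygen would pile electron density onto C9, and that C4 would bear positive charge. The forecaster reasoned that N8 would be the electrophilic end of the azide, and that N2 would close the ring onto C4. The forecaster judged that the reverse pairing would mismatch the charges. The forecaster expected that the substituted carbon at substituted nitrogen path would have the lower barrier. It guessed a size for the gap as well.

What follows is electronic energy at ωB97M-V/def2-TZVP on geometries from B3LYP-D3(BJ)/def2-SVP in the gas phase wherever nothing else is named, with each barrier counted from the separated molecules. The blind forecast that the substituted carbon at substituted nitrogen path would have the lower barrier holds: the barrier in electronic energy above the separated molecules at ωB97M-V/def2-TZVP//B3LYP-D3(BJ)/def2-SVP in the gas phase on the substituted carbon at terminal nitrogen path, 29.6 kcal/mol, is higher than that on the substituted carbon at substituted nitrogen path, 24.8 kcal/mol. As for the size of the gap, the blind forecast of 4.5 kcal/mol for the gap by which the substituted carbon at substituted nitrogen path would lie below the other, both barriers taken in electronic energy above the separated molecules at ωB97M-V/def2-TZVP//B3LYP-D3(BJ)/def2-SVP in the gas phase, came out 0.3 kcal/mol too small, which counts as a hit.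

Now let us follow each path to its transition state. By bond order is meant the Wiberg bond order in the IAO basis, by charge the IAO charge, at B3LYP-D3(BJ)/def2-SVP. The transition state is early in both paths. Look next at the new bonds of each path. N2-C9 has covered 39% of the way to its product bond order at the transition state of the substituted carbon at terminal nitrogen path, and N8-C4 has covered 37% of the way to its product bond order. N2-C4 has covered 31% of the way to its product bond order at the transition state of the substituted carbon at substituted nitrogen path, and N8-C9 has covered 44% of the way to its product bond order.

Put the two barriers next to each other: the barrier in electronic energy above the separated molecules at ωB97M-V/def2-TZVP//B3LYP-D3(BJ)/def2-SVP in the gas phase of the substituted carbon at terminal nitrogen path lies 4.8 kcal/mol above that of the substituted carbon at substituted nitrogen path. The substituted carbon at substituted nitrogen path is favoured over the substituted carbon at terminal nitrogen path, of the paths computed. A second look at the same two transition states comes from the geometry level: the barrier in electronic energy above the separated molecules at B3LYP-D3(BJ)/def2-SVP in the gas phase on the substituted carbon at terminal nitrogen path, 23.5 kcal/mol, is higher than that on the substituted carbon at substituted nitrogen path, 18.0 kcal/mol. For the ring products themselves, the reaction energy in electronic energy between the separate, relaxed molecules of the two sides at ωB97M-V/def2-TZVP//B3LYP-D3(BJ)/def2-SVP in the gas phase on the substituted carbon at terminal nitrogen path, -21.5 kcal/mol, is higher than that on the substituted carbon at substituted nitrogen path, -23.8 kcal/mol.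

What differs between the two transition states? Begin with the alkene carbons. They carry 0.25 e on C4 at the transition state of the substituted carbon at substituted nitrogen path and -0.35 e on C9. On the other path they carry 0.21 e on C4 at the transition state of the substituted carbon at terminal nitrogen path and -0.30 e on C9. Then come the two ends of the azide. The charge on N2 at the transition state of the substituted carbon at substituted nitrogen path, -0.49 e, is more negative than that at the transition state of the substituted carbon at terminal nitrogen path, -0.44 e. At the terminal nitrogen, the charge on N8 at the transition state of the substituted carbon at substituted nitrogen path, -0.19 e, is more positive than that at the transition state of the substituted carbon at terminal nitrogen path, -0.23 e.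

Does the charge on N2 at the transition state go along with the barrier?

In this pair the lower barrier in electronic energy above the separated molecules at ωB97M-V/def2-TZVP//B3LYP-D3(BJ)/def2-SVP in the gas phase goes with the more negative charge on N2 at the transition state.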